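A forecaster handed `C/[N+:2]([CH2-:8])=[CH:5]\[C:1](C)=O.COCC[C:3]#[CH:7]>>COCC[C:3]1=[CH:7][C@H:5]([C:1](C)=O)[N:2](C)[CH2:8]1` would look first at the unsubstituted end of the ylide and would place the negative charge on C8. The step drawn here, read from left to right, is a 1,3-dipolar cycloaddition of an azomethine ylide to an alkyne. In the drawing, partner A is `[CH2-:8]/[N+:2](C)=[CH:5]/[C:1](C)=O`, which bears C1, N2, C5 and C8, and partner B is `[CH:7]#[C:3]CCOC`, which bears C3 and C7. Two bonds form, C5-C7 and C8-C3. The acetyl group stands on C5, with C1 as its carbonyl carbon, N2 bears a methyl group, and C3 bears the methoxyethyl chain. C7 carries one hydrogen. The product `COCC[C:3]1=[CH:7][C@H:5]([C:1](C)=O)[N:2](C)[CH2:8]1` holds a five-membered ring with one nitrogen atom. C7-C3 is drawn triple in partner B and double in that ring, and C5-N2 is drawn double in partner A and single in the ring.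

The forecaster reasoned that the acetyl group would drain electron density from C5 and that this end would be the less nucleophilic one. The forecaster judged the methoxyethyl chain to be essentially a neutral alkyl group, and it concluded that the dipole and not the alkyne would set the imbalance between the new bonds. The link from the charge-rich end C8 to the more substituted alkyne carbon C3 should then be the shorter at the transition state, and C5-C7 should stay the longer. The forecaster reasoned as well that charge spread into the ketone would lower the reactivity of the ylide somewhat, and that the barrier should rise with it. Both new bonds should remain long at the saddle point, and the triple bond should be bent and stretched only slightly. The transition state should therefore look more like the encounter complex than the product, and the forecaster concluded that it would be early.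

Now the calculation, beginning with the saddle point itself. The optimised structure has a single imaginary frequency of 356i cm-1, and the path runs in one stage. Its shape is s-cis: the oxygen of the carbonyl group on C5 lies on the same side of its bond to C5 as the double bond C5-N2.

Take the bond to the acetyl-bearing carbon. The computed geometry has C5-C7 measuring 2.45 Å at the transition state, against C5-C7 measuring 1.52 Å at the product end of the path. The blind forecast of 2.50 Å for C5-C7 at the transition state is 0.05 Å longer than the calculated value and counts as a hit.

The other new bond comes out with C8-C3 measuring 2.30 Å, against C8-C3 measuring 1.51 Å at the product end of the path. The blind forecast of 2.25 Å for C8-C3 at the transition state is 0.05 Å shorter than the calculated value and counts as a hit. Side by side, C8-C3 at the transition state, 2.30 Å, is shorter than C5-C7, 2.45 Å. The motion across the saddle point divides as well: of the stretching of the two forming bonds in the imaginary mode, C5-C7 makes up 32%, and of the stretching of the two forming bonds in the imaginary mode, C8-C3 makes up 68%.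

How far have the bonds travelled on the way to the ring? The bond orders are of Wiberg's kind, in the IAO basis and the charges are IAO charges, at B3LYP-D3(BJ)/def2-SVP. The forming bonds appear as C5-C7 with a bond order of 0.22 at the transition state and C8-C3 with a bond order of 0.28. Inside the partners the calculation has C7-C3 with a bond order of 2.57, C5-C1 with a bond order of 1.16 and C8-N2 with a bond order of 1.38. Between the partners, partner A has given up 0.10 e of charge at the transition state, and partner B has taken up 0.10 e of charge at the transition state. On the scale of each bond's own change, C5-C7 has covered 22% of the way to its product bond order at the transition state, and C8-C3 has covered 27% of the way to its product bond order. C8-C3 and C5-C7 are about equally far along at the transition state. The calculation assigns a synchronicity of 0.90 at the transition state. On average the two forming bonds stand at 25% of their change in bond order at the transition state. The blind forecast that the transition state would be early holds: this is an early transition state.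

The energies come next. Unless something else is named, barriers are counted from the complex of the two partners and given in electronic energy, in the gas phase, at ωB97M-V/def2-TZVP//B3LYP-D3(BJ)/def2-SVP. Across the whole step the calculation finds a -65.8 kcal/mol reaction energy in electronic energy between the minima at the two ends of the path at ωB97M-V/def2-TZVP//B3LYP-D3(BJ)/def2-SVP in the gas phase.

How is the energy of the saddle point made up? A first figure for the climb is a 12.1 kcal/mol barrier in electronic energy above the complex of the two partners at B3LYP-D3(BJ)/def2-SVP in the gas phase. The 8.2 kcal/mol of electronic energy to distort partner A, the 10.4 kcal/mol of electronic energy to distort partner B and the electronic interaction energy of -14.0 kcal/mol between them add up to the barrier of 4.6 kcal/mol in electronic energy above the separated molecules at B3LYP-D3(BJ)/def2-SVP in the gas phase. One caution: in a basis of this size each partner borrows the other's basis functions once the two are close, which lowers the complex and the transition state by a few kcal/mol against the separated molecules (basis-set superposition). Of the two distortions, the electronic distortion energy of partner B at B3LYP-D3(BJ)/def2-SVP in the gas phase, 10.4 kcal/mol, is larger than that of partner A, 8.2 kcal/mol.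

What does a surrounding medium do to the barrier? Going from the gas phase to the SMD (solvation model based on density) continuum model of acetonitrile at B3LYP-D3(BJ)/def2-SVP, in electronic energy, raises the barrier, counted from the separated molecules, by 2.0 kcal/mol. For the other medium, going from the gas phase to the SMD (solvation model based on density) continuum model of toluene at B3LYP-D3(BJ)/def2-SVP, in electronic energy, raises the barrier, counted from the separated molecules, by 1.2 kcal/mol.

The remaining question returns to the gas phase and to the complex of the two partners as the starting point: how high is the climb from there? The calculation arrives at a 13.0 kcal/mol barrier in electronic energy above the complex of the two partners at ωB97M-V/def2-TZVP//B3LYP-D3(BJ)/def2-SVP in the gas phase. The blind forecast of 14.0 kcal/mol for the barrier in electronic energy above the complex of the two partners at ωB97M-V/def2-TZVP//B3LYP-D3(BJ)/def2-SVP in the gas phase lies 1.0 kcal/mol over the calculated value and counts as a hit.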